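`CO[B:5](OC)[CH2:4][C:7]#[CH:9].CC(C)(F)[CH:6]=[O:2]`

Bonds to settle here: C9-C6, B5-O2 and C4-B5, read off this drawing: `CO[B:5](OC)[CH2:4][C:7]#[CH:9].CC(C)(F)[CH:6]=[O:2]>>CO[B:5](OC)[O:2][C@H:6](C(C)(C)F)[CH:9]=[C:7]=[CH2:4]`. As drawn, from left to right, this step is a propargylboration of an aldehyde, in which the far end of the triple bond takes the carbonyl carbon over a ring of six. The left side holds two molecules. The boron partner, `[CH:9]#[C:7][CH2:4][B:5](OC)OC`, is a boronic ester: B5 carries two methoxy groups and the propargyl carbon C4. C4 is joined to C7, and C7 is triply bonded to C9, the terminal alkyne carbon with its one hydrogen. The other partner, `CC(C)(F)[CH:6]=[O:2]`, is an aldehyde with C6 as its carbonyl carbon and O2 as its oxygen. Next to C6 stands a tertiary carbon with a fluorine and two methyl groups on it. The right side holds one molecule, `[CH2:4]=[C:7]=[CH:9][C@H:6]([O:2][B:5](OC)OC)C(C)(C)F`, an allene that is also a borate ester. Two bonds form: C9-C6 and B5-O2. One breaks: C4-B5, which leaves B5 with three oxygens. C7-C4 rises to a double bond, and O2-C6 drops to a single bond. C9-C7 is drawn triple on the left and double on the right. The three-carbon chain is attached through C4 in the boron partner and through C9 in the product, its opposite end, and C4 is now a methylene end of the allene. C6 is drawn as a stereocentre in the product, with one defined configuration. Energies, geometries and harmonic frequencies alike come from B3LYP-D3(BJ)/def2-SVP, gas phase; throughout this class two molecules become one; for both reaction energies the reactant side's energy is taken off the product side's: a difference between the separate, relaxed molecules of the two sides. For this step the calculation gives a reaction energy of -51.5 kcal/mol in electronic energy and of -48.2 kcal/mol with zero-point energy: its correction is +3.3 kcal/mol. Zero-point energy is what vibrations hold even at absolute zero; one molecule made from two has more vibrations than the two had together. Taking every class together, over 22,029 computed steps in which two molecules become one, none larger than 28 non-hydrogen atoms, around a median of +4.5 kcal/mol, four in five of the corrections lie from +3.4 kcal/mol to +5.6 kcal/mol; a step of an unknown class can go by this: add 4.5 kcal/mol to its electronic reaction energy, give or take 1.1 kcal/mol. That margin comes from the classes counted, most of them cycloadditions, and holds less often outside them. In this one class 34 steps are counted: median correction +3.6 kcal/mol, four fifths of them between +3.1 kcal/mol and +4.2 kcal/mol; this step lies inside that range. Knowing the class sharpens the estimate: add 3.6 kcal/mol to the electronic reaction energy of a further step to reach the one with zero-point energy, margin 0.6 kcal/mol (how far that range reaches from its median); what the margin covers is the correction's spread, not the error of a reaction energy. On this step the coarser rule gives -47.0 kcal/mol against -48.2 kcal/mol computed: 1.2 kcal/mol apart, outside the coarser rule's margin of 1.1 kcal/mol. With the class's median instead, -51.5 kcal/mol plus 3.6 kcal/mol makes -47.9 kcal/mol, 0.3 kcal/mol away from the computed -48.2 kcal/mol, inside the class's margin of 0.6 kcal/mol; of the two the class's rule lands nearer.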